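Question: from the drawn structures alone, how high is the barrier for the break-up of `C[C:9]1=[N:5][CH2:1][N:3](C)[C:4](=O)[O:7]1` into `[CH2:1]=[N:3]C`, `C[C:9]#[N:5]` and `O=[C:4]=[O:7]`, how long are N3-C4 and C9-O7 at the transition state, and where on the path does that transition state stand?

The forecaster pictured a six-membered ring that would come apart along three bonds in one transition state. The forecaster reasoned that three ring bonds would have to loosen at once, and it reasoned that the ring would have to distort as well, so the barrier should not be small. The forecaster thought that the substituents around the ring would ease the climb. In the forecaster's view the lone pair on N3 would be released toward C1 once the link from N3 to the carbonyl carbon stretched, and that release should help N5 to leave C1. The forecaster concluded that N3-C4 should be the most advanced of the three breaking bonds. For C9-O7 the forecaster argued that stretching would go along with a tightening between C9 and N5, and it expected this bond to be somewhat less extended than N3-C4. On the position, the forecaster judged that the breaking bonds would be partly gone while the new multiple bonds would be only partly made, so the transition state should be central.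

What the drawing itself says is this. In the labelled reactant `C[C:9]1=[N:5][CH2:1][N:3](C)[C:4](=O)[O:7]1` the ring runs C9, N5, C1, N3, C4, O7 and back to C9. C9 bears a methyl group, N3 bears a methyl group, and C4 bears the carbonyl oxygen outside the ring. Three ring bonds alternate with three that stay. N3-C4 breaks, C9-O7 breaks and C1-N5 breaks. Of the bonds that stay, C4-O7 rises to a double bond in carbon dioxide, C1-N3 rises to a double bond in the imine, and the bond between C9 and N5 goes on to the triple bond of the nitrile. The six reacting atoms are the six ring atoms.

The starting geometry comes next. The calculation gives N3-C4 at 1.36 Å at the reactant end of the path, C9-O7 at 1.38 Å and C1-N5 at 1.43 Å. At the saddle point the calculation gives N3-C4 at 1.51 Å and C9-O7 at 2.16 Å and C1-N5 at 1.85 Å at the transition state.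

How far has each bond gone? On the terms used, charges are IAO charges and bond orders are Wiberg bond orders in the IAO basis, at B3LYP-D3(BJ)/def2-SVP. By that measure the calculation finds that N3-C4 stands at 30% of its change in bond order at the transition state, and that C9-O7 stands at 79% of its change in bond order. For the third bond, C1-N5 stands at 54% of its change in bond order. The forecaster's guess that N3-C4 would be the most advanced of the breaking bonds does not hold: it is the least advanced. As for the average, the three breaking bonds have made 54% of their change in bond order on average. The bonds that stay in the fragments are described by the calculation as C4-O7 with a bond order of 1.38, C9-N5 with a bond order of 2.52 and C1-N3 with a bond order of 1.40. The calculation also gives a synchronicity of 0.77 at the transition state, and along the path the bonds change in one stage. On the sequence involving the bond at the carbonyl carbon, along the path N3-C4 lags behind C9-O7, and along the path N3-C4 lags behind C1-N5.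

The oxygen that departs from C9 is the next atom to ask about. The calculation gives O7 with a charge of -0.34 e at the reactant end of the path and then O7 with a charge of -0.57 e at the transition state.

Now the energies. On the convention, barriers are counted from the minimum at the reactant end of the path; unless something else is named they are given in electronic energy, in the gas phase, at ωB97M-V/def2-TZVP//B3LYP-D3(BJ)/def2-SVP. The calculation gives a barrier of 44.1 kcal/mol in electronic energy above the minimum at the reactant end of the path at ωB97M-V/def2-TZVP//B3LYP-D3(BJ)/def2-SVP in the gas phase. For the whole step it gives a reaction energy of 14.9 kcal/mol in electronic energy between the minima at the two ends of the path at ωB97M-V/def2-TZVP//B3LYP-D3(BJ)/def2-SVP in the gas phase.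

The answer, item by item. On the height of the climb: the blind forecast of 37.0 kcal/mol for the barrier in electronic energy above the minimum at the reactant end of the path at ωB97M-V/def2-TZVP//B3LYP-D3(BJ)/def2-SVP in the gas phase came out 7.1 kcal/mol too low. On the bond from N3 to the carbonyl carbon: the blind forecast of 1.85 Å for N3-C4 at the transition state came out 0.34 Å too long. On the bond from C9 to the ring oxygen: the forecast of 1.95 Å for C9-O7 came out 0.21 Å too short. On the place of the saddle point along the path: the blind forecast that the transition state would be central holds: the transition state is central.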